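Of the two new carbon-carbon bonds in this ring closure, which one is the shorter at the transition state?

Start with the drawing: `O=[C:2]=[CH2:6].CS[C:3]#[CH:8]>>CS[C:3]1=[CH:8][CH2:6][C:2]1=O`. The step drawn here, read from left to right, is a [2+2] cycloaddition of a ketene with an alkyne to a cyclobutenone. Partner A is `[CH2:6]=[C:2]=O`, which bears C2 and C6, and partner B is `[CH:8]#[C:3]SC`, which bears C3 and C8.

Take the atoms one at a time. C2 is the central carbon of partner A and carries the oxygen; C6 is its methylene end. C3 is the alkyne carbon that carries the sulfur with its methyl group; C8 is the alkyne carbon with a single hydrogen. Two bonds form, C2-C3 and C6-C8. C6-C2 drops to a single bond, and C3-C8 is drawn triple on the left and double on the right. Nothing leaves: every atom of both partners ends up in the product, which has a four-membered ring carrying a ketone, a ring double bond and the sulfur group.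

That drawing leaves several things open for anyone planning this reaction. Does the path stop at an intermediate on the way to the ring? Do the two bonds come along evenly? Which partner hands electrons to the other? And what does the whole thing cost?

As for a stop on the way, the path runs in one stage, and the saddle point is central. Look at the ring as it takes shape: the optimised structure has 2.49 Å for C6-C8 and 1.74 Å for C2-C3 at the transition state. Follow those two contacts to the finished ring, and the path ends with C6-C8 measuring 1.53 Å at the product end of the path and C2-C3 measuring 1.51 Å.

For the bonding itself, the bond orders are of Wiberg's kind, in the IAO basis and the charges are IAO charges, at B3LYP-D3(BJ)/def2-SVP. On that count, C6-C8 has covered 28% of the way to its product bond order at the transition state, while C2-C3 has covered 57% of the way to its product bond order. C2-C3 is further along than C6-C8 at the transition state. On average the two forming bonds stand at 43% of their change in bond order at the transition state. The two bonds already in place stand at a C6-C2 bond order of 1.44 and a C3-C8 bond order of 2.12.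

Now the electrons. Two orbital pairings are open between the partners, and the gap from the HOMO of partner B to the LUMO of partner A at B3LYP-D3(BJ)/def2-SVP, 5.1 eV, is smaller than the gap from the HOMO of partner A to the LUMO of partner B at B3LYP-D3(BJ)/def2-SVP, 6.6 eV. As for the charge itself, partner B has given up 0.19 e of charge at the transition state, and partner A has taken up 0.19 e of charge at the transition state.

Next comes the price of the reaction. The level is ωB97M-V/def2-TZVP//B3LYP-D3(BJ)/def2-SVP in the gas phase, the energies are given in free energy (harmonic, 1 atm) and a barrier is counted from the complex of the two partners, unless something else is named. For this ring closure the calculation gives a barrier of 35.9 kcal/mol at ωB97M-V/def2-TZVP//B3LYP-D3(BJ)/def2-SVP in the gas phase, in free energy (harmonic, 1 atm), above the complex of the two partners. Where does the step end? The path closes with a -29.6 kcal/mol reaction energy at ωB97M-V/def2-TZVP//B3LYP-D3(BJ)/def2-SVP in the gas phase, in free energy (harmonic, 1 atm), between the minima at the two ends of the path.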